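`C=C[N:3]=[N+:1]=[N-:8].CC(=O)[C:7](C)=[CH2:6]`

Start with the ring of five atoms in which the bonds change: N3, N1, N8, C7 and C6. Here is the reaction as drawn, with those atoms labelled: `C=C[N:3]=[N+:1]=[N-:8].CC(=O)[C:7](C)=[CH2:6]>>C=C[N:3]1[N:1]=[N:8][C@@:7](C)(C(C)=O)[CH2:6]1`. As drawn, from left to right, this step is a 1,3-dipolar cycloaddition of an azide to an alkene. Partner A is `C=C[N:3]=[N+:1]=[N-:8]`, which bears N1, N3 and N8, and partner B is `[CH2:6]=[C:7](C)C(C)=O`, which bears C6 and C7.

What has to happen in that ring? Two new bonds have to form, N3-C6 and N8-C7, and they close it. Reading the drawing, N3-N1 drops to a single bond, and so does C6-C7. Now look at what sits on those atoms. N3 carries a vinyl group. C6 is a methylene end, while C7 carries a methyl group and a carbonyl group. That leaves you with open questions. How far have the new bonds come at the saddle point? Does one partner give electrons to the other? What does it cost to bend each partner into shape? And how high is the climb?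

Take the geometry. The optimised saddle point has lengths of 2.08 Å for N3-C6 and 2.27 Å for N8-C7 at the transition state, and it shows a single imaginary frequency of 363i cm-1. For comparison, the ring in the product has N3-C6 at 1.46 Å at the product end of the path and N8-C7 at 1.50 Å.

How far has each bond come? For that you need a measure: by bond order is meant the Wiberg bond order in the IAO basis, by charge the IAO charge, at B3LYP-D3(BJ)/def2-SVP. In the calculation, N3-C6 stands at 37% of its change in bond order at the transition state, and N8-C7 stands at 29% of its change in bond order. Where does that put the saddle point on the way from reactants to product? This is an early transition state, and along the path the bonds change in one stage.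

Does one partner give electrons to the other? The calculation places a net charge of -0.01 e on partner A at the transition state and a net charge of 0.01 e on partner B at the transition state. The orbitals offer a second view: the gap from the HOMO of partner B to the LUMO of partner A at B3LYP-D3(BJ)/def2-SVP, 5.7 eV, is larger than the gap from the HOMO of partner A to the LUMO of partner B at B3LYP-D3(BJ)/def2-SVP, 5.1 eV.

Now the energies. What follows is electronic energy at ωB97X-D/def2-SVP on geometries from B3LYP-D3(BJ)/def2-SVP in the gas phase, with each barrier counted from the separated molecules, wherever nothing else is named. How high is the climb? It comes out as a barrier of 16.1 kcal/mol above the separated molecules, in electronic energy at ωB97X-D/def2-SVP//B3LYP-D3(BJ)/def2-SVP in the gas phase.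

What does the bending cost, and what comes back once the partners interact? The 19.2 kcal/mol of electronic energy to distort partner A, the 7.7 kcal/mol of electronic energy to distort partner B and the electronic interaction energy of -15.0 kcal/mol between them add up to the barrier of 11.9 kcal/mol in electronic energy above the separated molecules at B3LYP-D3(BJ)/def2-SVP in the gas phase.

Where does the step end? The computed outcome is a -36.4 kcal/mol reaction energy between the separate, relaxed molecules of the two sides, in electronic energy at ωB97X-D/def2-SVP//B3LYP-D3(BJ)/def2-SVP in the gas phase.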